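What has the forecaster got to go on? Only the drawing: `N#CC[N:6]=[N+:9]=[N-:8].Fc1cc(F)cc(C[C:4]#[CH:1])c1>>N#CC[n:6]1[n:9][n:8][c:4](Cc2cc(F)cc(F)c2)[cH:1]1`. To the forecaster the first point of weight was the cyanomethyl group on N6. The step drawn here, read from left to right, is a 1,3-dipolar cycloaddition of an azide to an alkyne. The forecaster reasoned that this group would pull electron density through the methylene and lower the empty orbital of the azide, and that this should trim the barrier a little. The forecaster judged that the difluorobenzyl group on C4 would neither conjugate strongly with the triple bond nor activate it. It reasoned that this group would get in the way of N8 and, mistakenly, of the cyanomethyl arm, which on this path lies across the forming ring from that group. That obstruction, as the forecaster saw it, should cost this path a little. The forecaster concluded that the barrier should be pushed upward by it. On the geometry, the forecaster argued that C1 should bond a little more readily, and that N8 should be the more reactive end of the dipole. It concluded that the two forming distances should come out close to each other. The forecaster pictured both new bonds as less than half formed, with the original pi systems still largely intact. It concluded that the transition state should sit centrally.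

Each of these claims needs a number, and each number needs a name for what it describes. Which molecule is which? Partner A is `N#CC[N:6]=[N+:9]=[N-:8]`, which bears N6, N8 and N9, and partner B is `[CH:1]#[C:4]Cc1cc(F)cc(F)c1`, which bears C1 and C4.

How high is the pass between them? The setting, unless another is named: electronic energy with zero-point energy, ωB97M-V/def2-TZVP//B3LYP-D3(BJ)/def2-SVP, the gas phase, with a barrier measured from the separated molecules. Before the height itself comes its make-up: what does each molecule pay to reach its shape, and what does the contact between them return? The 18.2 kcal/mol of electronic energy to distort partner A, the 7.9 kcal/mol of electronic energy to distort partner B and the electronic interaction energy of -12.5 kcal/mol between them add up to the barrier of 13.6 kcal/mol in electronic energy above the separated molecules at B3LYP-D3(BJ)/def2-SVP in the gas phase. That sum leaves open the figure at issue here, the barrier in the setting just named. The calculation arrives at a barrier that comes to 19.9 kcal/mol above the separated molecules, in electronic energy with zero-point energy at ωB97M-V/def2-TZVP//B3LYP-D3(BJ)/def2-SVP in the gas phase. The blind forecast of 27.0 kcal/mol for the barrier in electronic energy with zero-point energy above the separated molecules at ωB97M-V/def2-TZVP//B3LYP-D3(BJ)/def2-SVP in the gas phase turned out 7.1 kcal/mol too high.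

And what does the whole step release once the ring is closed? Between the two sides stands a reaction energy of -69.2 kcal/mol between the separate, relaxed molecules of the two sides, in electronic energy with zero-point energy at ωB97M-V/def2-TZVP//B3LYP-D3(BJ)/def2-SVP in the gas phase.

Is the structure at the top a genuine saddle point, and does anything hide between the two ends of the path? The optimised structure has a single imaginary frequency of 392i cm-1, and the path runs in one stage. How is the motion through that point shared out? N6-C1 makes up 40% of the stretching of the two forming bonds in the imaginary mode, and N8-C4 makes up 60% of the stretching of the two forming bonds in the imaginary mode.

Then the geometry, one bond at a time. Take N6-C1: the saddle point has an N6-C1 distance of 2.21 Å at the transition state. The forecast of 2.20 Å for N6-C1 turned out 0.01 Å too short, which counts as a hit. The other forming bond comes out with an N8-C4 distance of 2.19 Å. On N8-C4, the forecast of 2.23 Å for N8-C4 turned out 0.04 Å too long, which counts as a hit. How much distance remains to be covered? For scale, the product end has an N6-C1 distance of 1.36 Å at the product end of the path and an N8-C4 distance of 1.37 Å.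

A distance alone leaves open how much bonding exists at a given point, so a second measure is needed. By bond order is meant the Wiberg bond order in the IAO basis, by charge the IAO charge, at B3LYP-D3(BJ)/def2-SVP. On this measure the saddle point has an N6-C1 bond order of 0.27 at the transition state and an N8-C4 bond order of 0.29. And the bonds that give up order on the way? They stand at an N9-N8 bond order of 2.14 and a C1-C4 bond order of 2.54. Has charge crossed between the molecules by this point? Partner A has taken up 0.03 e of charge at the transition state, and partner B has given up 0.03 e of charge at the transition state.

How far along are the new bonds, then, on a common scale? The two forming bonds have made 22% of their change in bond order on average at the transition state, with a synchronicity of 1.00 at the transition state. As for the look of the saddle point, the blind forecast that the transition state would be central does not hold: this is an early transition state.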